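Look at what is drawn here: `c1csc([C:3]#[N+:6][O-:8])c1.COC(=O)[CH:2]=[CH2:5]>>COC(=O)[C@@H:2]1[O:8][N:6]=[C:3](c2cccs2)[CH2:5]1`. In the first molecule, C3 carries a thiophene ring and is bonded to N6, which in turn carries O8. N6 has a formal plus charge and O8 a formal minus charge. In the second molecule, C2 carries the ester group, and its double-bond partner C5 is a methylene end. Which bonds have to form? C3-C5 and O8-C2: two new bonds, joining the ends of one molecule to the ends of the other. C5-C2 drops to a single bond, and C3-N6 drops from a triple to a double bond. Now count the ring in the product: C2, O8, N6, C3 and C5, five atoms, and the formal charges are gone.

As drawn, from left to right, this step is a 1,3-dipolar cycloaddition of a nitrile oxide to an alkene.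

What can you ask of this step? How high is its saddle point? And when somebody quotes you "the barrier", which number is meant, given that one saddle point can carry several correct values? Does the number stay put when the level changes? And when the medium changes? Let us fix the convention before any energy appears.

The setting, unless another is named: electronic energy, ωB97M-V/def2-TZVP//B3LYP-D3(BJ)/def2-SVP, the gas phase, with a barrier measured from the separated molecules.

How high, then? This saddle point has a barrier of 10.4 kcal/mol above the separated molecules, in electronic energy at ωB97M-V/def2-TZVP//B3LYP-D3(BJ)/def2-SVP in the gas phase.

Now hold the geometries still and change the level alone. Set side by side, the barrier in electronic energy above the separated molecules in the gas phase, always with the saddle point and the minima on both sides as optimised at B3LYP-D3(BJ)/def2-SVP, comes to 5.9 kcal/mol at B3LYP-D3(BJ)/def2-SVP, 11.4 kcal/mol at B3LYP/6-31G(d), 4.6 kcal/mol at B3LYP-D3(BJ)/6-31G(d), 11.4 kcal/mol at M06-2X/6-311+G(d,p) and 10.4 kcal/mol at ωB97M-V/def2-TZVP. What does each change amount to, counted against the level that gave the geometries? Take them one at a time. Going from B3LYP-D3(BJ)/def2-SVP to B3LYP/6-31G(d)//B3LYP-D3(BJ)/def2-SVP, in electronic energy in the gas phase, raises the barrier, counted from the separated molecules, by 5.5 kcal/mol. Now the second comparison: going from B3LYP-D3(BJ)/def2-SVP to M06-2X/6-311+G(d,p)//B3LYP-D3(BJ)/def2-SVP, in electronic energy in the gas phase, raises the barrier, counted from the separated molecules, by 5.5 kcal/mol. And the third: going from B3LYP-D3(BJ)/def2-SVP to B3LYP-D3(BJ)/6-31G(d)//B3LYP-D3(BJ)/def2-SVP, in electronic energy in the gas phase, lowers the barrier, counted from the separated molecules, by 1.3 kcal/mol.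

What about the medium? Take two continuum models of one solvent, then two of another. At B3LYP-D3(BJ)/def2-SVP, in electronic energy, a conductor-like polarizable continuum model of acetonitrile in place of the gas phase moves the barrier, counted from the separated molecules, by 0.8 kcal/mol: the two values count as about the same. With the second model, at B3LYP-D3(BJ)/def2-SVP, in electronic energy, the SMD (solvation model based on density) continuum model of acetonitrile in place of the gas phase moves the barrier, counted from the separated molecules, by 0.3 kcal/mol: the two values count as about the same. Now the other solvent. At B3LYP-D3(BJ)/def2-SVP, in electronic energy, a conductor-like polarizable continuum model of toluene in place of the gas phase moves the barrier, counted from the separated molecules, by 0.4 kcal/mol: the two values count as about the same. With its second model, at B3LYP-D3(BJ)/def2-SVP, in electronic energy, the SMD (solvation model based on density) continuum model of toluene in place of the gas phase moves the barrier, counted from the separated molecules, by 0.8 kcal/mol: the two values count as about the same.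

And where does the step lead? The step has a reaction energy of -31.8 kcal/mol between the minima at the two ends of the path, in electronic energy at B3LYP-D3(BJ)/def2-SVP in the gas phase. The step shows a reaction energy of -41.7 kcal/mol between the minima at the two ends of the path, in electronic energy at ωB97M-V/def2-TZVP//B3LYP-D3(BJ)/def2-SVP in the gas phase.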